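`C12C(c3c(C(C=1[C@@H]1C[C@H]2CC1)=O)c1c(c(F)ccc1)[n:3]c3)=O.[CH3:1][Br:7]`

You have two bonds to watch, N3-C1 and C1-Br7, in the reaction as drawn: `C12C(c3c(C(C=1[C@@H]1C[C@H]2CC1)=O)c1c(c(F)ccc1)[n:3]c3)=O.[CH3:1][Br:7]>>c1cc2c3C(=O)C4[C@H]5CC[C@H](C5)C=4C(c3c[n+:3](c2c(c1)F)[CH3:1])=O.[Br-:7]`. N3-C1 forms and C1-Br7 breaks. In kind, the step is a displacement of halide from an alkyl halide by the ring nitrogen of a pyridine-type heteroarene.

What sits on the reacting atoms? C1 carries three hydrogens and Br7, and nothing else. N3 is a ring atom with two ring neighbours: a carbon bearing one hydrogen and a fusion carbon. The next carbon round the fused ring from that fusion carbon carries the fluorine. Two carbonyl groups sit on the ring fused to the other side of the ring of N3, and neither carbonyl carbon is bonded to N3. In the product N3 carries a formal positive charge and Br7 stands alone as bromide.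

That leaves you with some questions. How long are the two bonds at the saddle point, how much bond is there in each, and what is the barrier?

For the reactant side, the computation yields a C1-Br7 separation of 1.94 Å at the path's reactant end. Beside that picture, the optimised saddle structure shows an N3-C1 separation of 1.85 Å and C1-Br7 at 2.56 Å at the transition state. For the product side, you read N3-C1 at 1.51 Å at the path's product end. What angle do the three reacting atoms make? The computed geometry has an angle N3-C1-Br7 of 176° at the saddle.

Now for the bonding: bond orders (Wiberg) and charges were computed with GFN2-xTB. You find N3-C1 with a bond order of 0.57 at the saddle and C1-Br7 with a bond order of 0.32. Which molecule gives charge to which? In the calculation, the substrate has given up charge at the saddle point, and the bromomethane has taken up charge at the transition state.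

Now the height. The neural network potential OrbMol v2 gave both energies and geometries. Here, gas-phase electronic energy is meant, measured from the separated molecules, where nothing else is named. For this step the computation yields a 32.9 kcal/mol barrier. The path began from a single starting conformer. The potential imitates ωB97M-V with def2-TZVPD.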